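`CC(C)(C)[C@@H:7]1[C:9](=O)[CH:8]=[C:4]1Cl>>CC(C)(C)/[CH:7]=[C:4](/Cl)[CH:8]=[C:9]=O`

`O=[C:9]1[CH:8]=[C:4](Cl)[C@@H:7]1Cl>>O=[C:9]=[CH:8]/[C:4](Cl)=[CH:7]\Cl`

The two reactions shown share their class: either one, taken from left to right as drawn, is an electrocyclic ring opening of a cyclobutenone to a vinylketene.

The single change between the two structures is the group on C7: a tert-butyl group in the tert-butyl member, a chlorine atom in the chloro member. On the left-hand side of each reaction stands a four-membered ring that carries a carbonyl oxygen and contains one carbon-carbon double bond. Going round that ring, the atoms are C7, C9, C8 and C4. C9 bears the carbonyl oxygen, C8 and C4 share the ring double bond, C4 bears a chlorine atom, and C7 bears one hydrogen beside the varied group. On the right-hand side stands an open-chain vinylketene, with C9 in the ketene unit and C7 at the far end of the chain. In both reactions the C9-C7 bond breaks, and the ring is gone on the right-hand side. C4-C7 rises to a double bond, C9-C8 rises to a double bond, and C8-C4 drops to a single bond. The varied group sits directly on C7, an atom whose bonds change. On the left-hand side that atom is one end of the C9-C7 bond; on the right-hand side it is one end of the C4-C7 double bond.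

The reaction energies compared come from the single level B3LYP-D3(BJ)/def2-SVP, for the gas phase; the same structures, optimised at B3LYP-D3(BJ)/def2-SVP, are used for both kinds of energy, and the harmonic frequencies come from that level; reaction energies are ranked with their signs, the more negative being the lower, and not ranked at 1.0 kcal/mol or less apart; for both members the reaction energy is taken between the reactant and the product, each at its lowest located minimum, right-hand side less left-hand side; a molecule's zero-point-corrected energy takes in, beside the electronic energy, the energy that its harmonic vibrations keep at absolute zero.

In electronic energy the tert-butyl member shows a reaction energy of 1.5 kcal/mol, the chloro member one of -5.8 kcal/mol, so that the chloro member lies 7.3 kcal/mol lower.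

In the zero-point-corrected energy, 0.3 kcal/mol is computed as the reaction energy of the tert-butyl member, -6.9 kcal/mol as that of the chloro member; the two differ by 7.2 kcal/mol, with the chloro member the lower.

Run the chloro member's reaction forwards and the tert-butyl member's backwards, on paper: the energy of that exchange is the chloro member's reaction energy less the tert-butyl member's.

The tert-butyl member's reaction energy shifts by -1.2 kcal/mol between electronic energy and the zero-point-corrected energy; the chloro member's shifts by -1.1 kcal/mol; the difference was -7.3 kcal/mol and becomes -7.2 kcal/mol: a change of 0.1 kcal/mol.

Within the class (275 counted pairs from 256 reactions), one reaction energy shifts by 1.1 kcal/mol and a pair's difference by 0.2 kcal/mol (median sizes); in eight pairs out of ten the difference changes by 0.4 kcal/mol at most; of 198 pairs with a lower member in electronic energy, that member is still the lower in the zero-point-corrected energy in 193, the other one in none, and the call is too close in 5; that count includes this pair.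

If the pair is a new one of this class, carry the difference in electronic energy over unchanged; eight times out of ten the difference in the zero-point-corrected energy lies within 0.4 kcal/mol of that; of the 198 ranked pairs the ranking survives in 193; for a single reaction energy the median shift is 1.1 kcal/mol, two times the difference's 0.2 kcal/mol or more; the 0.4 kcal/mol reflects how the differences scatter, not how accurate the harmonic treatment is.

This pair's own difference changes by 0.1 kcal/mol between the two settings, within the rule's 0.4 kcal/mol; in electronic energy as in the zero-point-corrected energy, the lower reaction energy belongs to the chloro member.

How often such an estimate holds was counted on some computed cases of the class; for further cases it may hold less often.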